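`[H]/N=[C:8](\C)[C:5](=[O:4])[N:3](C)O`

C8 bears a methyl group and an imine nitrogen with its hydrogen. C5, its neighbour, is a carbonyl carbon with O4 as its oxygen. N3, on the other side of C5, bears a methyl group and a hydroxyl group. The reaction as drawn is `[H]/N=[C:8](\C)[C:5](=[O:4])[N:3](C)O>>[O+:4]#[C-:5].[H]/N=[C:8](\C)[N:3](C)O`. What is called its class here: steps of two public data sets, computed anew, whose bonds form, break and change in order between the same elements and in the same pattern as this one's.

What is the starting molecule? It is one open chain with no ring as drawn: an imine carbon joined directly to the carbonyl carbon of a hydroxamic acid, with N3 as the nitrogen of that acid. C5 is bonded to C8, O4 and N3, and holds no hydrogen. N3 and C8 stand on either side of C5 and share no bond in the reactant.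

Which bonds change? C5-C8 breaks and N3-C5 breaks, which takes C5 and O4 out of the chain as a separate molecule. N3-C8 forms in the same step, between the two atoms that C5 held apart. C5-O4, a double bond as drawn in the reactant, is a triple bond as drawn in the product.

What shape do the reacting atoms take at the saddle point? Three of the four labelled atoms, N3, C5 and C8, form a ring there, and C5-O4, a bond that changes, lies outside it.

What is new in the products? Two molecules stand where one stood. One is carbon monoxide, with C5 bound to O4 alone, a formal negative charge on C5 and a formal positive charge on O4. The other is an amidine, whose new bond is N3-C8: C8 now bears N3 where it bore C5, and N3 keeps its methyl and hydroxyl groups.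

Electronic energies in the gas phase, barriers from the minimum at the reactant end of the path; both levels on geometries from B3LYP-D3(BJ)/def2-SVP.

At M06-2X/def2-TZVP this step's barrier is 77.5 kcal/mol, at ωB97M-V/def2-TZVP 78.0 kcal/mol: a move by +0.5 kcal/mol. That move has a median of +0.1 kcal/mol in its class (58 steps computed alike) and runs from -0.9 kcal/mol to +0.8 kcal/mol in eight of ten: this step lies inside that span. The class's median move, +0.1 kcal/mol, is small: what counts on a next step of this class computed alike is the allowance: the barrier at M06-2X/def2-TZVP with the median added came within 1.0 kcal/mol of the barrier at ωB97M-V/def2-TZVP in eight of ten or more of these steps. This step's own sum, 77.6 kcal/mol, misses its barrier at ωB97M-V/def2-TZVP by 0.4 kcal/mol: within the allowance; without the median added the miss is 0.5 kcal/mol; this step is one of the 58 steps counted.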